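`Cc1cccc[c:1]1[O:8]/[C:7](C)=[N:6]/C`

In both reactions a benzene ring migrates from oxygen to nitrogen inside one molecule. Ring carbon C1 starts out bonded to O8, O8 is bonded to C7, and C7 carries a methyl group and a double bond to N6, which bears a methyl group of its own. C1-N6 forms, C1-O8 breaks, C7-N6 drops to a single bond and O8-C7 rises to a double bond, giving an amide. What differs is one group on the benzene ring, on the carbon next to C1: a methyl group in the methyl member, `C/[N:6]=[C:7](\C)[O:8][c:1]1ccccc1C`, and a propanoyl group in the propanoyl member, `CCC(=O)c1cccc[c:1]1[O:8]/[C:7](C)=[N:6]/C`. That ring carbon takes no part in the bond changes; its neighbour C1 is the atom where one bond forms and another breaks. What does the exchange of this one group do to the barrier? And what differs at the transition state?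

Now the barrier. Unless something else is named, an energy here is an electronic energy at ωB97M-V/def2-TZVP on geometries from B3LYP-D3(BJ)/def2-SVP in the gas phase, and a barrier is counted from the reactant at its lowest located minimum. In the calculation, going from the propanoyl member to the methyl member raises the barrier in electronic energy above the reactant at its lowest located minimum at ωB97M-V/def2-TZVP//B3LYP-D3(BJ)/def2-SVP in the gas phase by 8.1 kcal/mol, from 34.4 kcal/mol to 42.5 kcal/mol. Set beside this, the barrier in electronic energy above the reactant at its lowest located minimum at B3LYP-D3(BJ)/def2-SVP in the gas phase for the methyl member, 41.5 kcal/mol, is higher than that for the propanoyl member, 33.7 kcal/mol.

Next come the two transition states. By bond order is meant the Wiberg bond order in the IAO basis, by charge the IAO charge, at B3LYP-D3(BJ)/def2-SVP. The changed group stands next to C1, and the bonds to ask about are C1-N6 and C1-O8. How do they stand in the propanoyl member? C1-N6 is further along than C1-O8 at the transition state of the propanoyl member. How evenly do the bonds change in each member? The synchronicity at the transition state of the propanoyl member, 0.68, is smaller than that at the transition state of the methyl member, 0.95. How far have they come? The mean share of their change in bond order that the two forming and breaking bonds have made at the transition state of the propanoyl member, 43%, and that at the transition state of the methyl member, 47%, are about the same, and the transition state is central in both members.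

Where does each reaction end? The reaction energy in electronic energy between the separate, relaxed molecules of the two sides at ωB97M-V/def2-TZVP//B3LYP-D3(BJ)/def2-SVP in the gas phase for the propanoyl member, -18.9 kcal/mol, and that for the methyl member, -19.4 kcal/mol, are about the same.

That leaves the charges on the reacting atoms. At the ring carbon C1 the calculation finds that the charge on C1 at the transition state of the methyl member, 0.23 e, is more negative than that at the transition state of the propanoyl member, 0.28 e. At the nitrogen that attaches to the ring, the charge on N6 at the transition state of the propanoyl member, -0.20 e, is more positive than that at the transition state of the methyl member, -0.24 e. The atom that parts from C1 is O8, and the charge on O8 at the transition state of the methyl member, -0.41 e, is more negative than that at the transition state of the propanoyl member, -0.35 e. Does the charge on O8 at the transition state go along with the barrier?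

In this pair the lower barrier in electronic energy above the reactant at its lowest located minimum at ωB97M-V/def2-TZVP//B3LYP-D3(BJ)/def2-SVP in the gas phase goes with the less negative charge on O8 at the transition state.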